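Let us start with the ring on the board, `C[C:10]1=[C:3](c2ccc(Cl)cc2)[O:5][C:6](=[O:4])[C:2]1=[O:8]`. It has five ring atoms: C10, C3, O5, C6 and C2. C10 carries a methyl group, C3 carries a chlorinated aryl ring, and a double bond joins these two carbons. C6 and C2 sit side by side, and each carries a carbonyl oxygen, O4 on C6 and O8 on C2.

Now we write the change: `C[C:10]1=[C:3](c2ccc(Cl)cc2)[O:5][C:6](=[O:4])[C:2]1=[O:8]>>C[C:10]([C:3](c1ccc(Cl)cc1)=[O:5])=[C:2]=[O:8].[C-:6]#[O+:4]`.

As drawn, from left to right, this step is a loss of carbon monoxide from a furan-2,3-dione to an alpha-oxoketene.

O5-C6 and C6-C2 break, and C6 leaves with O4 as carbon monoxide. C2 ends as the central carbon of the ketene. C2-C10 rises to a double bond, C10-C3 drops to a single bond, O5-C3 rises to a double bond, and C6-O4 rises to a triple bond.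

What should this cost? The forecaster reasoned that C6-C2 would be a weak bond between two carbonyl carbons. It thought that the ring would map onto the product with little atom motion. The forecaster argued that the delocalization of the ring would be lost, and that an ester carbon-oxygen bond would have to break in the same saddle point. It judged that the aryl group should stabilize the developing ketone, and it assumed the methyl group to be roughly neutral.

For the overall energy, the forecaster reasoned that a lactone and a ring would be traded for a ketene and free carbon monoxide. It concluded that this would lose more bonding than the products recover, which would leave the step uphill.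

How high is the climb, and from where do we count it? Our convention is this: unless something else is named, barriers are counted from the reactant at its lowest located minimum and given in electronic energy, in the gas phase, at ωB97M-V/def2-TZVP//B3LYP-D3(BJ)/def2-SVP. For our ring the calculation gives a 33.1 kcal/mol barrier above the reactant at its lowest located minimum, in electronic energy at ωB97M-V/def2-TZVP//B3LYP-D3(BJ)/def2-SVP in the gas phase.

The blind forecast of 32.0 kcal/mol for the barrier in electronic energy above the reactant at its lowest located minimum at ωB97M-V/def2-TZVP//B3LYP-D3(BJ)/def2-SVP in the gas phase was 1.1 kcal/mol too low, which counts as a hit.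

The minimum at the reactant end of the path is a starting point of its own, and from there we count a 33.1 kcal/mol barrier above the minimum at the reactant end of the path, in electronic energy at ωB97M-V/def2-TZVP//B3LYP-D3(BJ)/def2-SVP in the gas phase.

Now we keep the geometries and vary the method. On the geometries optimised at B3LYP-D3(BJ)/def2-SVP, the saddle point's and those of the minima on both sides, the barrier in electronic energy above the reactant at its lowest located minimum in the gas phase comes to 35.7 kcal/mol at B3LYP-D3(BJ)/def2-SVP, 34.3 kcal/mol at B3LYP/6-31G(d), 33.1 kcal/mol at M06-2X/6-311+G(d,p), 35.6 kcal/mol at ωB97X-D/def2-TZVP and 33.1 kcal/mol at ωB97M-V/def2-TZVP. Taking the shifts one at a time, going from B3LYP-D3(BJ)/def2-SVP to B3LYP/6-31G(d)//B3LYP-D3(BJ)/def2-SVP, in electronic energy in the gas phase, lowers the barrier, counted from the reactant at its lowest located minimum, by 1.4 kcal/mol. Next, going from B3LYP-D3(BJ)/def2-SVP to M06-2X/6-311+G(d,p)//B3LYP-D3(BJ)/def2-SVP, in electronic energy in the gas phase, lowers the barrier, counted from the reactant at its lowest located minimum, by 2.6 kcal/mol. The third comparison runs the same way: going from B3LYP-D3(BJ)/def2-SVP to ωB97X-D/def2-TZVP//B3LYP-D3(BJ)/def2-SVP, in electronic energy in the gas phase, moves the barrier, counted from the reactant at its lowest located minimum, by 0.1 kcal/mol: the two values count as about the same.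

Last, we surround the molecule with a continuum. The barrier, counted from the reactant at its lowest located minimum, rises by 1.7 kcal/mol on the way from the gas phase into a conductor-like polarizable continuum model of toluene, at B3LYP-D3(BJ)/def2-SVP, in electronic energy, and the barrier, counted from the reactant at its lowest located minimum, rises by 2.8 kcal/mol on the way from the gas phase into the SMD (solvation model based on density) continuum model of toluene, at B3LYP-D3(BJ)/def2-SVP, in electronic energy. With the second medium, the barrier, counted from the reactant at its lowest located minimum, rises by 3.1 kcal/mol on the way from the gas phase into a conductor-like polarizable continuum model of acetonitrile, at B3LYP-D3(BJ)/def2-SVP, in electronic energy, and the barrier, counted from the reactant at its lowest located minimum, rises by 4.4 kcal/mol on the way from the gas phase into the SMD (solvation model based on density) continuum model of acetonitrile, at B3LYP-D3(BJ)/def2-SVP, in electronic energy.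

Where does the step lead? The path ends with a reaction energy that comes to 17.2 kcal/mol between the minima at the two ends of the path, in electronic energy at ωB97M-V/def2-TZVP//B3LYP-D3(BJ)/def2-SVP in the gas phase. The geometry's own method gives a reaction energy that comes to 25.5 kcal/mol between the minima at the two ends of the path, in electronic energy at B3LYP-D3(BJ)/def2-SVP in the gas phase. The free products show a reaction energy that comes to 16.5 kcal/mol between the separate, relaxed molecules of the two sides, in electronic energy at ωB97M-V/def2-TZVP//B3LYP-D3(BJ)/def2-SVP in the gas phase.

The blind forecast of 8.0 kcal/mol for the reaction energy in electronic energy between the separate, relaxed molecules of the two sides at ωB97M-V/def2-TZVP//B3LYP-D3(BJ)/def2-SVP in the gas phase was 8.5 kcal/mol too low.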